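`N#C[C@H:8]([CH2:3]C(F)(F)F)[O:6][CH:1]=[O:4]>>N#C/[CH:8]=[CH:3]\C(F)(F)F.[O:6]=[CH:1][OH:4]`

`CO[CH2:3][C@H:8](C#N)[O:6][CH:1]=[O:4]>>CO/[CH:3]=[CH:8]\C#N.[O:6]=[CH:1][OH:4]`

The pair shown is made of two reactions of a single class: each time, from left to right as drawn, an ester pyrolysis (syn elimination of an acid from a carboxylic or carbonic ester).

The two reactions differ in one group, the one on C3: the trifluoromethyl member carries a trifluoromethyl group there, the methoxy member a methoxy group. The left-hand side of each reaction is one molecule, a formate ester in which O6 is bonded to C8, the carbon that bears the cyano group and is joined to C3. The right-hand side is two molecules: an alkene with the cyano group on C8, and formic acid. The bonds that change are the same in both members. H3-O4 is a new bond on the right-hand side, while H3-C3 and C8-O6 are gone. C3-C8 rises to a double bond, O6-C1 rises to a double bond, and C1-O4 drops to a single bond. The changed group sits directly on C3, an atom whose bonds change, on both sides of each reaction: in the ester, C3 is the methylene carbon bearing H3; in the alkene, it is the carbon double-bonded to C8. The trifluoromethyl group is joined to C3 through its carbon, the methoxy group through its oxygen.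

One definition serves both members: right-hand side less left-hand side, taken between the separate, relaxed molecules of the two sides; the structures of reactants and products were optimised once, in the gas phase, and both media use them; lower means more negative or less positive, and a lower member is named only where the two differ by more than 1.0 kcal/mol; only the medium changes; the reaction energies stay electronic and at B3LYP-D3(BJ)/def2-SVP.

The reaction energies in the gas phase are 18.5 kcal/mol (the trifluoromethyl member) and 7.6 kcal/mol (the methoxy member): the methoxy member is lower in reaction energy by 10.9 kcal/mol.

The trifluoromethyl member's reaction energy in a conductor-like polarizable continuum model of acetonitrile amounts to 14.9 kcal/mol, the methoxy member's to 1.2 kcal/mol; the two differ by 13.7 kcal/mol, with the methoxy member the lower.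

The difference, the methoxy member's reaction energy less the trifluoromethyl member's, is what a formal exchange would cost or give: the methoxy member's reaction forwards together with the trifluoromethyl member's backwards.

The step from the gas phase to the conductor-like model of acetonitrile changes the reaction energy of the trifluoromethyl member by -3.6 kcal/mol and that of the methoxy member by -6.4 kcal/mol; that takes the difference from -10.9 kcal/mol to -13.7 kcal/mol: a change of 2.8 kcal/mol.

The count for this class covers 204 pairs built from 220 reactions: 0.4 kcal/mol is the median size of a difference's change, 2.9 kcal/mol that of a reaction energy's shift; in eight pairs out of ten the change is 0.7 kcal/mol or less; for the 128 pairs that can be ranked in the gas phase, the ranking in the conductor-like model of acetonitrile is the same in 115, reversed in none and too close to call in 13; the pairs counted for the class include this pair.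

If a pair is a new one of this class, the difference in the conductor-like model of acetonitrile can be put equal to the one in the gas phase, a rule that is off by 0.7 kcal/mol or less eight times out of ten; the lower member stays the lower in 115 of 128 pairs that can be ranked; one reaction energy alone shifts by 2.9 kcal/mol in the median, at least double the 0.4 kcal/mol of a difference; the 0.7 kcal/mol reflects how the differences scatter, not how accurate the continuum model is.

This pair's own difference changes by 2.8 kcal/mol between the two settings, outside the rule's 0.7 kcal/mol; the methoxy member stays the lower member, in the gas phase and in the conductor-like model of acetonitrile.

How often such an estimate holds was counted on some computed cases of the class; for further cases it may hold less often.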